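The reactant end of the path, before any bond has started to change, holds two separate molecules, and the whole reaction is drawn as `c1cc([C:10]([CH:3]=[C:6]=[O:5])=[O:9])ccn1.FC(F)(F)[CH:2]=[O:8]>>FC(F)(F)[C@H:2]1[O:9][C:10](c2ccncc2)=[CH:3][C:6](=[O:5])[O:8]1`.

The step drawn here, read from left to right, is a [4+2] cycloaddition of an alpha-oxoketene with a carbonyl compound to a 1,3-dioxin-4-one.

In `[O:5]=[C:6]=[CH:3][C:10](=[O:9])c1ccncc1` a chain of five heavy atoms runs from O9 through C10, C3 and C6 to O5. O9 is the oxygen of a ketone whose carbon, C10, carries a pyridine ring, attached through the ring carbon opposite the ring nitrogen. C3 carries one hydrogen and is bonded to both C10 and C6. C6 is the ketene carbon: it carries no hydrogen and no substituent, and its only neighbours are C3 and O5. The second molecule, `[O:8]=[CH:2]C(F)(F)F`, is trifluoroacetaldehyde. Its carbonyl carbon C2 carries a hydrogen and a trifluoromethyl group, and its oxygen O8 carries nothing further.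

Two new bonds join these molecules. The new bond O9-C2 forms between the ketone oxygen and the aldehyde carbon, and the new bond C6-O8 forms between the ketene carbon and the aldehyde oxygen. Along the closed chain of atoms the drawn bonds then shift: C2-O8 drops to a single bond, O9-C10 drops to a single bond, C3-C6 drops to a single bond, and C10-C3 rises to a double bond. No bond is severed in this step.

The product, `[O:5]=[C:6]1[CH:3]=[C:10](c2ccncc2)[O:9][C@H:2](C(F)(F)F)[O:8]1`, has a six-membered ring with two oxygen atoms in it. O9, C10, C3 and C6 come from the ketene molecule, C2 and O8 from the aldehyde. O5 stands outside the ring, as a carbonyl oxygen on C6. C2 lies between O8 and O9, bears the hydrogen and the trifluoromethyl group, and is drawn with one configuration. C10 keeps the pyridine ring and C3 keeps its hydrogen. The pyridine ring is attached directly to C10 and the trifluoromethyl group directly to C2, and no atom of either group appears among the bonds that change.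

A bond's progress is the share made of its change in Wiberg bond order from end to end of the path; the energies, electronic, in the gas phase, at B3LYP-D3(BJ)/def2-SVP, count from the complex of the two partners.

3.9 kcal/mol up to the saddle point, -27.1 kcal/mol from end to end of the path.

At the saddle point O9-C2 measures 2.00 Å (bond order 0.27) and C6-O8 measures 2.13 Å (bond order 0.18).

On the mean the two forming bonds have come 22% of their way at the saddle point; the 91 steps of its class computed alike show a median of 24%, eight of ten between 21% and 31%: this step lies at the lower edge of that span, within a point of its end.

Of these steps the half with a reaction energy of -23.1 kcal/mol or under has its saddle points at a median of 23%, the other half at 27%: in this class the bonds have come less far at the saddle points of the more downhill steps; this step is of the more downhill half.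

From class to class: of the 116 classes computed alike, the third whose median reaction energies are the most downhill (-107.7 kcal/mol to -31.9 kcal/mol) has its classes' saddle points at a median of 27%, the middle third 40%, the third at the uphill end (-6.0 kcal/mol to +37.8 kcal/mol) 51%; this step's class, at -23.1 kcal/mol, is of the middle third; for related steps textbooks know this direction, the more downhill the earlier the saddle point, as the Hammond postulate.

On a next step of this step's class allow for 7 points to either side of the class's median: eight of ten or more of its steps lie within that; less far the more downhill that next step is.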